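The reactant is a four-membered ring made of a ketone carbon, a methylene group, a nitrogen that carries a hydroxyl group, and a ring carbon that bears an isocyanate group; the product is a six-membered ring.

`O=C1C[N:2](O)[CH:1]1[N:6]=[C:4]=O>>O=C1C[N:2](O)[C:4](=O)[N:6]=[CH:1]1`

In the step N2-C4 forms and N2-C1 breaks, and the isocyanate carbon and nitrogen end up inside the ring.

In e, and in the order reactant end of the path, transition state, product end, the labelled atoms bear these IAO charges, at B3LYP-D3(BJ)/def2-SVP: C4 0.52, 0.46, 0.45; N6 -0.31, -0.41, -0.24; C1 0.04, 0.10, 0.01; N2 -0.12, 0.00, 0.00.

N6 is the isocyanate nitrogen, placed between the ring carbon C1 and the carbon C4 of the isocyanate group, and N6 is more negative at the transition state than at either end of the path: by 0.10 e than at the reactant end, by 0.17 e than at the product end. N2 is the ring nitrogen with the hydroxyl group on it and the methylene group next to it, and the calculation finds that among the labelled atoms N2 has become more positive by 0.12 e on the way to the transition state, more than any other.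

Again reactant end, transition state, product end of the path: the Wiberg orders (IAO basis, at B3LYP-D3(BJ)/def2-SVP) of the bonds that change: N2-C4 0.01, 0.73, 1.20; N2-C1 0.96, 0.55, 0.03; C4-N6 1.94, 1.40, 1.02; C1-N6 1.01, 1.23, 1.85.

The hydroxyl-bearing nitrogen N2 exchanges one carbon partner for another inside a ring of four reacting atoms, and at the transition state N2-C4, which forms, has gone through 61% of its change in bond order, the most among the bonds that form or break, and N2-C1, which breaks, through 44%, the least. The synchronicity at the transition state is 0.84: it is counted only over the bonds that form or break (N2-C4 and N2-C1), not over those that only change their order, and 1 would mean that all of them have gone through the same share of their change in bond order.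

Reactant end of the path, transition state, product end: in that order, the sum of the Wiberg orders of the changing bonds that end at one atom: N6 (C4-N6 and C1-N6): 2.95, 2.63, 2.87, the transition state's the lowest of the three; N2 (N2-C4 and N2-C1): 0.97, 1.28, 1.23, the transition state's neither the lowest nor the highest of the three by as much as 0.10. Lowest at the transition state, by 0.10 or more against both ends, in 95, neither lowest nor highest by that much in 5, highest in 0: that is how the sum of the orders of an atom's changing bonds stands in every 100 labelled atoms, in the steps computed for this set as this one was, that have two or more such bonds and are more negative at the transition state than at either end of the path; N6 is among the 95 with the lowest sum at the transition state.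

For this passage of the nitrogen N2 from the ring carbon to the isocyanate carbon the computed path shows a 39.5 kcal/mol barrier in electronic energy above the minimum at the reactant end of the path at ωB97M-V/def2-TZVP//B3LYP-D3(BJ)/def2-SVP in the gas phase.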